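In `C[CH:11](C)[CH3:6].[H]/[N:9]=[CH:2]/[CH:7]=[CH2:3]>>C[C:11](C)=[CH2:6].[CH3:3]/[CH:7]=[CH:2]\[NH2:9]` the bonds to be made are H6-C3 and N9-H11, and the bonds to be broken are C6-H6 and C11-H11.

On the left, C11 carries H11 and three carbon neighbours, among them C6, and C6 is a methyl carbon that carries H6. The other partner is a chain of four heavy atoms, N9, C2, C7 and C3, with one double bond between N9 and C2 and another between C7 and C3. H11 ends on the nitrogen N9, and H6 ends on the carbon C3. C11-C6 rises to a double bond. In the chain, C2-N9 drops to a single bond, C2-C7 rises to a double bond and C3-C7 drops to a single bond. All of this belongs to the same step, and at the saddle point the reacting atoms form a ring of eight atoms: C6, H6, C3, C7, C2, N9, H11 and C11.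

The saddle point and the minima on both sides were optimised at B3LYP-D3(BJ)/def2-SVP. Every other level here is a single point on those geometries. How high is the barrier at the level of the geometry itself? The level is B3LYP-D3(BJ)/def2-SVP in the gas phase and the energies are given in electronic energy, unless something else is named; a barrier is counted from the separated molecules. The calculation gives a barrier in electronic energy above the separated molecules at B3LYP-D3(BJ)/def2-SVP in the gas phase that comes to 57.1 kcal/mol.

What do the three other levels give for this saddle point? The first of them yields a barrier in electronic energy above the separated molecules at B3LYP/def2-SVP//B3LYP-D3(BJ)/def2-SVP in the gas phase that comes to 63.4 kcal/mol. Next in line stands a barrier in electronic energy above the separated molecules at M06-2X/def2-TZVP//B3LYP-D3(BJ)/def2-SVP in the gas phase that comes to 68.7 kcal/mol. The third single point has a barrier in electronic energy above the separated molecules at ωB97M-V/def2-TZVP//B3LYP-D3(BJ)/def2-SVP in the gas phase that comes to 71.5 kcal/mol.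

What lies between the two sides of the reaction, once the saddle point is left aside? At the level of the geometry, the computed value is a reaction energy in electronic energy between the separate, relaxed molecules of the two sides at B3LYP-D3(BJ)/def2-SVP in the gas phase that comes to 1.2 kcal/mol. The first single point yields a reaction energy in electronic energy between the separate, relaxed molecules of the two sides at B3LYP/def2-SVP//B3LYP-D3(BJ)/def2-SVP in the gas phase that comes to 1.1 kcal/mol. The second has a reaction energy in electronic energy between the separate, relaxed molecules of the two sides at M06-2X/def2-TZVP//B3LYP-D3(BJ)/def2-SVP in the gas phase that comes to 0.5 kcal/mol. The third brings a reaction energy in electronic energy between the separate, relaxed molecules of the two sides at ωB97M-V/def2-TZVP//B3LYP-D3(BJ)/def2-SVP in the gas phase that comes to 1.5 kcal/mol.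

Back to the saddle point, with the levels in the same order: how far does each barrier lie from the one at the level of the geometry? For the first of the three, set against B3LYP-D3(BJ)/def2-SVP, B3LYP/def2-SVP//B3LYP-D3(BJ)/def2-SVP raises the barrier, counted from the separated molecules, by 6.4 kcal/mol, both in electronic energy in the gas phase. For the second, set against B3LYP-D3(BJ)/def2-SVP, M06-2X/def2-TZVP//B3LYP-D3(BJ)/def2-SVP raises the barrier, counted from the separated molecules, by 11.6 kcal/mol, both in electronic energy in the gas phase. For the third, set against B3LYP-D3(BJ)/def2-SVP, ωB97M-V/def2-TZVP//B3LYP-D3(BJ)/def2-SVP raises the barrier, counted from the separated molecules, by 14.5 kcal/mol, both in electronic energy in the gas phase.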